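The hydrogen member is drawn as `C[C:8](C)=[O+:4][O-:3].C[OH:6]>>C[C:8](C)([O:4][OH:3])[O:6]C`, and the trifluoromethoxy member as `FC(F)(F)OC[C:8](COC(F)(F)F)=[O+:4][O-:3].C[OH:6]>>C[O:6][C:8](COC(F)(F)F)(COC(F)(F)F)[O:4][OH:3]`.

Taken from left to right as drawn, the one reaction is an addition of the O-H bond of a single water or alcohol molecule across a carbonyl oxide, computed in the gas phase and so is the other.

The left-hand sides of both the hydrogen member and the trifluoromethoxy member hold methanol, whose oxygen O6 bears H6, and a carbonyl oxide. In that carbonyl oxide, carbon C8 is doubly bonded to O4, which carries a formal positive charge and is joined to the terminal oxygen O3, which carries a formal negative charge. Each right-hand side holds one uncharged molecule, in which C8 bears O6 with its methyl group and also O4, and the former H6 now sits on O3. Two bonds are new on the right-hand side: C8-O6 forms and O3-H6 forms. O6-H6 is lost, and C8-O4 drops to a single bond. The formal charges on O4 and O3 are gone. The change from one member to the other lies in the two carbons attached to C8. In the hydrogen member, both are methyl carbons, each with three hydrogens. In the trifluoromethoxy member, one hydrogen on each of these carbons is replaced by a trifluoromethoxy group. Each group is attached to a carbon directly bonded to C8, and its oxygen lies two bonds from C8, on the left-hand side and on the right-hand side alike.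

Only the kind of energy changes; level and medium stay B3LYP-D3(BJ)/def2-SVP and the gas phase; either member's reaction energy is a difference between the separate, relaxed molecules of the two sides: right-hand side less left-hand side; reaction energies are ranked with their signs, the more negative being the lower, and not ranked at 1.0 kcal/mol or less apart; neither kind of energy has structures of its own: structures and harmonic frequencies are those of B3LYP-D3(BJ)/def2-SVP; in the free energies the temperature is 298.15 K and each molecule is an ideal gas at 1 atm; two molecules end as one in both reactions: translation and rotation are given up for vibration, a loss of entropy that the free energy counts and the electronic energy does not.

The reaction energies in electronic energy are -43.7 kcal/mol (the hydrogen member) and -50.5 kcal/mol (the trifluoromethoxy member), so that the trifluoromethoxy member lies 6.8 kcal/mol lower.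

In free energy, -28.1 kcal/mol is computed as the reaction energy of the hydrogen member, -36.9 kcal/mol as that of the trifluoromethoxy member; the trifluoromethoxy member's reaction energy is the lower of the two, by 8.8 kcal/mol.

The difference, the trifluoromethoxy member's reaction energy less the hydrogen member's, is itself a reaction energy: that of a formal exchange, the trifluoromethoxy member's reaction run forwards and the hydrogen member's run backwards.

The step from electronic energy to free energy changes the reaction energy of the hydrogen member by +15.6 kcal/mol and that of the trifluoromethoxy member by +13.6 kcal/mol: the difference goes from -6.8 kcal/mol to -8.8 kcal/mol, a change of 2.0 kcal/mol.

For 132 pairs from 95 reactions of the class, by size, reaction energies shift by 15.4 kcal/mol in the median and differences change by 0.7 kcal/mol; eight in ten differences change by no more than 1.6 kcal/mol; a lower member is named in electronic energy in 87 pairs; in free energy that member stays lower in 79, gives way in 1, and the call is too close in 7; this pair is part of that count.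

Looking ahead to the next pair of this class, take the difference as it stands in electronic energy and use that value in free energy: eight pairs out of ten stay within 1.6 kcal/mol; of the 87 ranked pairs the ranking survives in 79; single reaction energies are shifted at least twice as much, 15.4 kcal/mol against 0.7 kcal/mol in the median; what is measured is the change of the kind of energy, not the error of the harmonic treatment.

The rule, applied to this pair, misses by 2.0 kcal/mol, outside the 1.6 kcal/mol allowed; the ranking is the same both times: the trifluoromethoxy member lies lower in electronic energy and in free energy.

How often such an estimate holds was counted on some computed cases of the class; for further cases it may hold less often.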